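Let's read the groups at the reacting atoms straight off the reaction as drawn: `Cl[C:3]([CH:7]=[CH2:6])=[CH2:1].O=C1OC[CH:9]=[CH:2]1>>O=C1OC[C@H:9]2[CH2:1][C:3](Cl)=[CH:7][CH2:6][C@@H:2]12`. As drawn, from left to right, this step is a Diels-Alder reaction.

What do you have on the left? The chlorinated molecule is a diene, a chain of four carbons, C1, C3, C7 and C6, with the double bonds C3-C1 and C6-C7 joined by the single bond C7-C3. Both ends of the chain, C1 and C6, are methylene groups and carry nothing else. The chlorine sits on C3, an inner carbon of the chain, and C7 carries one hydrogen. The other molecule is an unsaturated five-membered lactone, with its ring double bond between C2 and C9. What stands next to those two atoms? C2 is bonded to the carbonyl carbon of the ester group. C9 is bonded to the ring methylene, and that methylene carries the ring oxygen. C2 and C9 each bear one hydrogen.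

Which bonds change? Two bonds form: C6-C2 and C1-C9. C6 joins the carbon beside the carbonyl, and C1 joins the carbon beside the ring methylene. C3-C1, C6-C7 and C2-C9 each drop to a single bond, and C7-C3 rises to a double bond. What is new in the product? A six-membered carbocycle is fused to the lactone along C2-C9, and its one double bond carries the chlorine on C3. C2 and C9 are now stereocentres, each with one hydrogen.

Geometries from B3LYP-D3(BJ)/def2-SVP; on them electronic energies in the gas phase, barriers from the separated molecules. This step's barrier reads 19.2 kcal/mol at M06-2X/def2-TZVP and 19.8 kcal/mol at ωB97M-V/def2-TZVP, a move by +0.6 kcal/mol. Among the 3,831 steps of its class computed alike the median move is +0.7 kcal/mol; between -0.2 kcal/mol and +1.2 kcal/mol lie eight of ten: this step lies inside that span. The barrier at M06-2X/def2-TZVP with the class's median added came within 0.9 kcal/mol of the barrier at ωB97M-V/def2-TZVP in eight of ten or more of these steps: allow for as much on a next step of the class. On this step itself 19.2 kcal/mol with the median added gives 19.9 kcal/mol, 0.1 kcal/mol from the 19.8 kcal/mol at ωB97M-V/def2-TZVP: within that allowance.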